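Take the six-membered ring as drawn, `C[C:5]1=[C:1](c2cccc(F)c2)[CH2:7][O:6][S@@:2](=O)[CH2:3]1`. Walking round it, C5 carries a methyl group and C1 carries a phenyl ring with a fluorine in the meta position, and these two carbons share the ring's carbon-carbon double bond. C7 is a methylene attached to C1, and its other neighbour is the ring oxygen O6. C3 is a methylene attached to C5, and its other neighbour is the sulfur S2. O6 and S2 are bonded to each other, and S2 also holds a second oxygen outside the ring, drawn double. That puts the aryl ring one carbon from the C7-O6 bond and the methyl group one carbon from the C3-S2 bond.

The reaction as drawn is `C[C:5]1=[C:1](c2cccc(F)c2)[CH2:7][O:6][S@@:2](=O)[CH2:3]1>>C[C:5]([C:1](c1cccc(F)c1)=[CH2:7])=[CH2:3].O=[S:2]=[O:6]`. C3-S2 breaks and C7-O6 breaks, and the sulfur leaves with both its oxygens as sulfur dioxide, `O=[S:2]=[O:6]`. The rest of the skeleton is the open-chain diene `[CH2:3]=[C:5](C)[C:1](=[CH2:7])c1cccc(F)c1`, with the methyl group and the aryl ring on its two inner carbons. Reading the drawings alone, C3-C5 rises to a double bond, C1-C7 rises to a double bond, C5-C1 drops to a single bond, and O6-S2 rises to a double bond.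

Now the fork. Both paths break the same two bonds and end in the same two molecules. What separates them is the name of the transition state, endo or exo, and in each one the reacting atoms form a ring of six atoms. The questions for a chemist are plain ones. How far apart are C3 and S2 at each transition state, and how far apart are C7 and O6? How high is each barrier? Does either distance go with the barrier?

By bond order is meant the Wiberg bond order in the IAO basis, at B3LYP-D3(BJ)/def2-SVP. Start with the endo path, where the saddle point has lengths of 2.21 Å for C3-S2 and 2.00 Å for C7-O6 at the endo transition state. The exo path, with the same two bonds on the move, has lengths of 2.32 Å for C3-S2 and 1.96 Å for C7-O6 at the exo transition state. As for how far the two breaking bonds have come, the two paths are about the same in the share of its change in bond order that C3-S2 has made and the share of its change in bond order that C7-O6 has made, all at the transition state. As for the place of the saddle point on the path, the transition state is central in both paths.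

What differs is the geometry at the two breaking bonds, taken one at a time. At the sulfur end of the ring, C3-S2 at the endo transition state, 2.21 Å, is shorter than that bond at the exo transition state, 2.32 Å. At the oxygen end of the ring, C7-O6 at the endo transition state, 2.00 Å, is longer than that bond at the exo transition state, 1.96 Å.

Now the energies. The level is ωB97M-V/def2-TZVP//B3LYP-D3(BJ)/def2-SVP in the gas phase and the energies are given in electronic energy, unless something else is named; a barrier is counted from the reactant at its lowest located minimum. Both paths end at one pair of molecules, and the reaction energy in electronic energy between the separate, relaxed molecules of the two sides at ωB97M-V/def2-TZVP//B3LYP-D3(BJ)/def2-SVP in the gas phase on the endo path, 10.3 kcal/mol, and that on the exo path, 10.3 kcal/mol, are about the same. Then come the barriers: from the endo path to the exo path the barrier in electronic energy above the reactant at its lowest located minimum at ωB97M-V/def2-TZVP//B3LYP-D3(BJ)/def2-SVP in the gas phase goes up by 3.7 kcal/mol, from 22.9 kcal/mol to 26.6 kcal/mol. The endo path is favoured over the exo path, of the paths computed. A second pair of barriers stands beside these: the barrier in electronic energy above the reactant at its lowest located minimum at B3LYP-D3(BJ)/def2-SVP in the gas phase on the endo path, 17.9 kcal/mol, is lower than that on the exo path, 21.0 kcal/mol.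

Does the C3-S2 distance at the transition state go with the barrier in this pair?

In this pair the lower barrier in electronic energy above the reactant at its lowest located minimum at ωB97M-V/def2-TZVP//B3LYP-D3(BJ)/def2-SVP in the gas phase goes with the shorter C3-S2 distance at the transition state.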